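Start with the groups around the reacting carbons in `C1CC1[C:5]([CH:2]=[CH2:3])=[CH2:9].C[C:8]#[C:1]C#N>>C[C:8]1=[C:1](C#N)[CH2:9][C:5](C2CC2)=[CH:2][CH2:3]1`. C5, an inner carbon of the diene, carries a cyclopropyl ring, and C2 beside it carries only hydrogen. C1 of the alkyne carries the cyano group and C8 carries a methyl group. C3 and C9 are the plain methylene ends. Two bonds form, C3-C8 and C9-C1, and they close a six-membered ring. C2-C5 rises to a double bond, while C3-C2 and C5-C9 drop to single bonds and C1-C8 drops from a triple to a double bond.

The step drawn here, read from left to right, is a Diels-Alder reaction with an alkyne as the dienophile.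

The cyano group on C1 should make the alkyne a good electron acceptor. The methyl group on C8 should weaken that effect. Reaching the s-cis form of the diene should add a cost measured from the separated molecules. The forecaster expected a barrier between that of a plain diene with an alkyne and that of a doubly activated dienophile. It reasoned that two pi bonds would give way to two sigma bonds with the cyano group still conjugated. The forecaster expected a reaction energy more negative than for the matching alkene cases.

What follows is electronic energy at ωB97M-V/def2-TZVP on geometries from B3LYP-D3(BJ)/def2-SVP in the gas phase, with each barrier counted from the separated molecules, wherever nothing else is named.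

The calculation arrives at a 22.0 kcal/mol barrier in electronic energy above the separated molecules at ωB97M-V/def2-TZVP//B3LYP-D3(BJ)/def2-SVP in the gas phase. The blind forecast of 23.0 kcal/mol for the barrier in electronic energy above the separated molecules at ωB97M-V/def2-TZVP//B3LYP-D3(BJ)/def2-SVP in the gas phase turned out 1.0 kcal/mol too high, which counts as a hit.

Now the same saddle point in other kinds of energy. Zero-point energy brings us to a 23.2 kcal/mol barrier in electronic energy with zero-point energy above the separated molecules at ωB97M-V/def2-TZVP//B3LYP-D3(BJ)/def2-SVP in the gas phase. Enthalpy gives a 22.6 kcal/mol barrier in enthalpy above the separated molecules at ωB97M-V/def2-TZVP//B3LYP-D3(BJ)/def2-SVP in the gas phase. Free energy comes next, with a 34.9 kcal/mol barrier in free energy (harmonic, 1 atm) above the separated molecules at ωB97M-V/def2-TZVP//B3LYP-D3(BJ)/def2-SVP in the gas phase. The low-mode treatment gives a 35.6 kcal/mol barrier in free energy (low modes after Grimme, 1 atm) above the separated molecules at ωB97M-V/def2-TZVP//B3LYP-D3(BJ)/def2-SVP in the gas phase.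

The standard state is the reference amount of substance that a free energy is quoted for: a set pressure for a gas, a set concentration for a dissolved molecule.

Moving to the concentration scale gives a 33.0 kcal/mol barrier in free energy (harmonic, 1 M) above the separated molecules at ωB97M-V/def2-TZVP//B3LYP-D3(BJ)/def2-SVP in the gas phase. With the low-mode treatment on that scale, the figure is a 33.7 kcal/mol barrier in free energy (low modes after Grimme, 1 M) above the separated molecules at ωB97M-V/def2-TZVP//B3LYP-D3(BJ)/def2-SVP in the gas phase.

Other levels come next. Keeping the structures of the saddle point and of the minima on both sides as B3LYP-D3(BJ)/def2-SVP gave them, the barrier in electronic energy above the separated molecules in the gas phase is 16.4 kcal/mol at B3LYP-D3(BJ)/def2-SVP, 18.7 kcal/mol at B3LYP-D3(BJ)/def2-TZVP, 19.1 kcal/mol at M06-2X/6-31G(d), 20.8 kcal/mol at ωB97X-D/def2-SVP and 22.0 kcal/mol at ωB97M-V/def2-TZVP. In electronic energy in the gas phase, the change from B3LYP-D3(BJ)/def2-SVP to B3LYP-D3(BJ)/def2-TZVP//B3LYP-D3(BJ)/def2-SVP raises the barrier, counted from the separated molecules, by 2.3 kcal/mol, and in electronic energy in the gas phase, the change from B3LYP-D3(BJ)/def2-SVP to M06-2X/6-31G(d)//B3LYP-D3(BJ)/def2-SVP raises the barrier, counted from the separated molecules, by 2.7 kcal/mol. In electronic energy in the gas phase, the change from B3LYP-D3(BJ)/def2-SVP to ωB97X-D/def2-SVP//B3LYP-D3(BJ)/def2-SVP raises the barrier, counted from the separated molecules, by 4.4 kcal/mol.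

Last come the solvent models. At B3LYP-D3(BJ)/def2-SVP, in electronic energy, a conductor-like polarizable continuum model of toluene in place of the gas phase moves the barrier, counted from the separated molecules, by 0.1 kcal/mol: the two values count as about the same, and at B3LYP-D3(BJ)/def2-SVP, in electronic energy, the SMD (solvation model based on density) continuum model of toluene in place of the gas phase moves the barrier, counted from the separated molecules, by 0.3 kcal/mol: the two values count as about the same. At B3LYP-D3(BJ)/def2-SVP, in electronic energy, a conductor-like polarizable continuum model of acetonitrile in place of the gas phase moves the barrier, counted from the separated molecules, by 0.2 kcal/mol: the two values count as about the same, and at B3LYP-D3(BJ)/def2-SVP, in electronic energy, the SMD (solvation model based on density) continuum model of acetonitrile in place of the gas phase moves the barrier, counted from the separated molecules, by 0.5 kcal/mol: the two values count as about the same.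

That leaves where the step leads. The step has a reaction energy of -65.4 kcal/mol in electronic energy between the separate, relaxed molecules of the two sides at ωB97M-V/def2-TZVP//B3LYP-D3(BJ)/def2-SVP in the gas phase. The blind forecast of -56.0 kcal/mol for the reaction energy in electronic energy between the separate, relaxed molecules of the two sides at ωB97M-V/def2-TZVP//B3LYP-D3(BJ)/def2-SVP in the gas phase turned out 9.4 kcal/mol too high. The path has a reaction energy of -63.1 kcal/mol in electronic energy between the minima at the two ends of the path at ωB97M-V/def2-TZVP//B3LYP-D3(BJ)/def2-SVP in the gas phase. The geometry's own level gives a reaction energy of -61.8 kcal/mol in electronic energy between the minima at the two ends of the path at B3LYP-D3(BJ)/def2-SVP in the gas phase.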